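Which groups sit on the reacting atoms in `CC[N+:7](=[CH2:2])[O-:3].CO/[CH:9]=[CH:8]/C#N>>CC[N:7]1[CH2:2][C@@H:8](C#N)[C@H:9](OC)[O:3]1`? C2 is a bare methylene end, double-bonded to N7. N7 carries an ethyl group and O3, and O3 bears the negative formal charge. On the other partner, C8 and C9 are joined by a double bond; C9 carries a methoxy group and C8 a cyano group.

What must change? C2-C8 and O3-C9 form, and C2-N7 and C8-C9 each drop to a single bond. A ring of five atoms closes, with N7 and O3 side by side in it.

The step drawn here, read from left to right, is a 1,3-dipolar cycloaddition of a nitrone to an alkene.

What would one foresee from the structures alone? The forecaster reasoned that the cyano group would lower the alkene's unoccupied orbital and that the methoxy group would raise its occupied one. The barrier should then lie near the middle of the range for additions of this kind. The forecaster reasoned that two sigma bonds gained for two pi bonds should make the step strongly downhill. It thought the new five-membered ring would temper that slightly.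

How high is the saddle point? For the numbers that follow, unless something else is named, barriers are counted from the separated molecules and given in electronic energy, in the gas phase, at ωB97M-V/def2-TZVP//B3LYP-D3(BJ)/def2-SVP. The calculation gives a barrier that comes to 7.5 kcal/mol above the separated molecules, in electronic energy at ωB97M-V/def2-TZVP//B3LYP-D3(BJ)/def2-SVP in the gas phase. The blind forecast of 14.0 kcal/mol for the barrier in electronic energy above the separated molecules at ωB97M-V/def2-TZVP//B3LYP-D3(BJ)/def2-SVP in the gas phase turned out 6.5 kcal/mol too high.

What does that number become in other kinds of energy? Zero-point energy is the vibrational energy that a molecule keeps even at absolute zero. With that term in place, the step has a barrier that comes to 8.7 kcal/mol above the separated molecules, in electronic energy with zero-point energy at ωB97M-V/def2-TZVP//B3LYP-D3(BJ)/def2-SVP in the gas phase. Enthalpy comes next, with a barrier that comes to 8.1 kcal/mol above the separated molecules, in enthalpy at ωB97M-V/def2-TZVP//B3LYP-D3(BJ)/def2-SVP in the gas phase. Free energy brings a barrier that comes to 21.6 kcal/mol above the separated molecules, in free energy (harmonic, 1 atm) at ωB97M-V/def2-TZVP//B3LYP-D3(BJ)/def2-SVP in the gas phase. The treatment of the low modes gives a barrier that comes to 22.1 kcal/mol above the separated molecules, in free energy (low modes after Grimme, 1 atm) at ωB97M-V/def2-TZVP//B3LYP-D3(BJ)/def2-SVP in the gas phase. A new standard state leaves a barrier that comes to 19.8 kcal/mol above the separated molecules, in free energy (harmonic, 1 M) at ωB97M-V/def2-TZVP//B3LYP-D3(BJ)/def2-SVP in the gas phase. With both choices made, the step shows a barrier that comes to 20.2 kcal/mol above the separated molecules, in free energy (low modes after Grimme, 1 M) at ωB97M-V/def2-TZVP//B3LYP-D3(BJ)/def2-SVP in the gas phase.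

What do other levels make of the same geometries? The barrier in electronic energy above the separated molecules in the gas phase, always with the saddle point and the minima on both sides as optimised at B3LYP-D3(BJ)/def2-SVP, comes to 3.7 kcal/mol at B3LYP-D3(BJ)/def2-SVP, 11.5 kcal/mol at B3LYP/6-31G(d), 3.9 kcal/mol at M06-2X/6-31G(d), 5.5 kcal/mol at ωB97X-D/def2-SVP and 7.5 kcal/mol at ωB97M-V/def2-TZVP. Set against the geometry's own level, from B3LYP-D3(BJ)/def2-SVP to B3LYP/6-31G(d)//B3LYP-D3(BJ)/def2-SVP the barrier, counted from the separated molecules, rises by 7.8 kcal/mol; both barriers are in electronic energy in the gas phase. The second pairing runs likewise: from B3LYP-D3(BJ)/def2-SVP to M06-2X/6-31G(d)//B3LYP-D3(BJ)/def2-SVP the barrier, counted from the separated molecules, moves by 0.2 kcal/mol: the two values count as about the same; both barriers are in electronic energy in the gas phase. For the third pairing, from B3LYP-D3(BJ)/def2-SVP to ωB97X-D/def2-SVP//B3LYP-D3(BJ)/def2-SVP the barrier, counted from the separated molecules, rises by 1.8 kcal/mol; both barriers are in electronic energy in the gas phase.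

Where does the step lead? The two sides show a reaction energy that comes to -34.7 kcal/mol between the separate, relaxed molecules of the two sides, in electronic energy at ωB97M-V/def2-TZVP//B3LYP-D3(BJ)/def2-SVP in the gas phase. The blind forecast of -30.0 kcal/mol for the reaction energy in electronic energy between the separate, relaxed molecules of the two sides at ωB97M-V/def2-TZVP//B3LYP-D3(BJ)/def2-SVP in the gas phase turned out 4.7 kcal/mol too high. The path has a reaction energy that comes to -25.0 kcal/mol between the minima at the two ends of the path, in electronic energy at ωB97M-V/def2-TZVP//B3LYP-D3(BJ)/def2-SVP in the gas phase. The same path carries a reaction energy that comes to -17.0 kcal/mol between the minima at the two ends of the path, in electronic energy at B3LYP-D3(BJ)/def2-SVP in the gas phase.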